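Start with what the forecaster could see: the structures, the bonds that change and the question asked. What it could not see was any number from the calculation. You get the same view here, with the reaction as drawn: `[nH]1c(nc(SCC)n1)/C=C\C(=O)N[c:6]1c(cc[cH:7][cH:4]1)Cl.[CH3:3]>>C(=C/c1[nH]nc(n1)SCC)/C(=O)N[C:6]1[C@@H:4]([CH:7]=CC=C1Cl)[CH3:3]`. The change drawn is an attack of a small carbon radical at a ring carbon of a six-membered aromatic ring. Now read the labels on the ring. C6 carries the amide nitrogen, and its two ring neighbours are C4 and the carbon bearing the chlorine. C4 bears a hydrogen and is bonded to C6 and C7. C3 is the carbon of the methyl radical. One bond forms as drawn, C4-C3, and in the product C4 bears both hydrogen and methyl.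

How high should the barrier be? The forecaster reasoned that the ring must begin to give up its aromatic character, and it expected a barrier close to that of a methyl radical adding to an unactivated benzene ring. It pictured the spin in the product spreading over C6 and the ring positions conjugated with it. It expected the amide nitrogen lone pair to stabilise the developing radical directly. It thought that the chlorine would add a smaller stabilising effect. The forecaster assumed that polar effects would be small. It concluded that the substituents should lower the barrier slightly.

And how long should C4-C3 be at the saddle point? The forecaster judged the step to be only moderately exothermic, and it inferred a fairly early transition state. The forming bond should remain long, with the methyl carbon only starting to pyramidalise and C4 only slightly puckered.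

Now to the calculation: numbers mean gas-phase electronic energy, counted from the separated molecules. Both geometries and energies come from a neural network potential named OrbMol v2.

How high is the climb? The step has a 7.3 kcal/mol barrier. The blind guess of 7.5 kcal/mol for the barrier turned out 0.2 kcal/mol too high. One starting conformer stands behind the barrier.

What separates the two sides? You find a reaction energy that comes to -17.8 kcal/mol between the separated, relaxed molecules of both sides.

What do the two ring bonds at C4 look like? You read a C6-C4 distance of 1.39 Å at the start of the path and a C4-C7 distance of 1.39 Å at the start of the path. Beside them stand a C6-C4 distance of 1.42 Å at the saddle and a C4-C7 distance of 1.41 Å in the transition structure. Then come a C6-C4 distance of 1.50 Å at the path's end and a C4-C7 distance of 1.50 Å at the path's end.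

Now the bond that forms. The optimised structures have C4-C3 at 1.54 Å at the path's end and a C4-C3 distance of 2.20 Å at the saddle point. The guess of 2.30 Å for C4-C3 was 0.10 Å too long. The potential stands in for ωB97M-V/def2-TZVPD. The energy of the separated reactants was raised by four tenths of a kcal/mol, to match DFT on similar steps.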